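Start with the groups on the reacting atoms, which you can read straight off the drawing: `c1n[c:4](C2CC2)[n:8][n:6][cH:9]1.Clc1ccc([C:7]#[CH:5])cc1>>Clc1ccc(-[c:7]2[cH:9]cn[c:4](C3CC3)[cH:5]2)cc1.[N:8]#[N:6]`. As drawn, from left to right, this step is a Diels-Alder reaction of a triazine or pyridazine with an alkyne in which dinitrogen leaves in the same kinetic step. From the saddle point the path followed at this level leads down to the aromatic ring and dinitrogen and passes the bicyclic adduct's geometry without stopping at a minimum.

What is the left-hand molecule? It is a six-membered triazine ring with three ring nitrogens. C4 carries a cyclopropyl group and stands between N8 and the one unlabelled ring nitrogen. N6 is bonded to N8 on one side and to C9 on the other. C9 carries a hydrogen, and its other ring neighbour is an unlabelled carbon with a hydrogen of its own. And the partner? It is a terminal alkyne: C7 carries a benzene ring with chlorine para to the alkyne, and C5 carries a hydrogen.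

Which atoms meet? The alkyne carbons bond to C9 and C4, two ring atoms that stand opposite each other. C7, the carbon with the chlorophenyl group, goes to C9, so C9-C7 forms. C5, the carbon with the hydrogen, goes to C4, so C4-C5 forms. What is lost from the triazine? C9-N6 breaks and N8-C4 breaks, and N6 and N8 leave as dinitrogen. What is new in the product? It is a pyridine whose ring holds C7 and C5 in place of N6 and N8, with the unlabelled nitrogen as its one ring nitrogen. The chlorophenyl group stands on that ring at C7 and the cyclopropyl group at C4, with C5 between them.

The geometries come from B3LYP-D3(BJ)/def2-SVP; the barriers, electronic energies in the gas phase, count from the separated molecules. 21.2 kcal/mol at B3LYP-D3(BJ)/def2-SVP, 24.1 kcal/mol at ωB97M-V/def2-TZVP: this step's barrier moves by +2.9 kcal/mol between the two. In its class the 296 steps computed alike have a median move of +4.1 kcal/mol; the middle eight tenths reach from +3.0 kcal/mol to +6.4 kcal/mol: this step lies under the lower end of that span. The ωB97M-V/def2-TZVP barrier of a next step computed alike is estimated from its B3LYP-D3(BJ)/def2-SVP barrier by adding the class's median, and 2.3 kcal/mol is the allowance: no fewer than eight of ten counted steps lay within the allowance. The bare distance between this step's two barriers is 2.9 kcal/mol; the sum comes to 25.3 kcal/mol with the median, 1.2 kcal/mol away: within the allowance; the allowance is the greater distance from the median to an end of the span, so a step past the end nearer the median may still lie within it. This step belongs to the 296 steps counted.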